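Notes to self on the enamine plus propanal fork. Begin with what is drawn. The first reactant is `C[C:3](C)=[CH:4]N`: C3 carries two methyl groups, C4 carries one hydrogen and the amino group, and C3 and C4 share a double bond. The second reactant is `C[CH2:9][CH:6]=O`: C6 is the aldehyde carbon, bonded to oxygen and to C9, and C9 is the methylene carbon that holds the terminal methyl group.

All three channels do the same formal thing. C9-C6 breaks, each of its two carbons finds a new partner on the alkene, and C3-C4 drops to a single bond. The reacting atoms C3, C4, C6 and C9 form a ring of four atoms at each transition state. What differs between channel 1 and the other two is which carbon goes where. In channel 2, written `C[C:3](C)=[CH:4]N.C[CH2:9][CH:6]=O>>C[C:3](C)([C@H:4](N)[CH:6]=O)[CH2:9]C`, C9-C3 forms and C6-C4 forms, giving `CCC(C)(C)[C@H](N)C=O` with the formyl group next to the amino group. In channel 1, written `C[C:3](C)=[CH:4]N.C[CH2:9][CH:6]=O>>C[C:3](C)([CH:6]=O)[CH:4](N)[CH2:9]C`, C9-C4 forms and C6-C3 forms, giving `C[CH2:9][CH:4](N)[C:3](C)(C)[CH:6]=O` with the formyl group on the carbon that has the two methyl groups. Channel 3 changes the same bonds as channel 2, and its product `C[CH2:9][C:3](C)(C)[CH:4](N)[CH:6]=O` is drawn without the stereo mark at C4. These two channels are one and the same reaction, which gives both enantiomers, and any gap between their numbers comes only from the shapes of the structures computed, not from the hand or stereo mark drawn.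

What one would expect from the structures alone, before any number. The forecaster reasoned that the amino group on C4 pushes electron density onto C3, so that C3 would be the nucleophilic end and C4 the end able to carry positive character. It reasoned that C6 would act as the electrophilic fragment of the breaking bond, and that C9 would leave with electron density. The forecaster judged that channel 1 pairs these ends in the matched sense and should have the smallest barrier. Channels 2 and 3 were expected to work against that polarity and to lie clearly above. The forecaster thought that those two should be nearly equal, with channel 3 guessed marginally below channel 2.

Conventions for the energies: the level is B3LYP-D3/TZVP in the gas phase and the energies are given in electronic energy, unless something else is named; a barrier is counted from the separate reactants, each as the data set optimised it on its own. The energies are the RGD1 data set's own, at B3LYP-D3/TZVP; the set assigned each saddle point to its reaction with a trained classifier and reports no path followed from any of them at a DFT level; bond orders and charges are ours, at B3LYP-D3(BJ)/def2-SVP on the data set's geometries. Now the ranking of the barriers: the blind forecast that the barriers would rise in the order channel 1, channel 3 and channel 2 holds as far as the calculation tells them apart: in rising order of the barrier in electronic energy at B3LYP-D3/TZVP in the gas phase (above the separate reactants, each as the data set optimised it on its own): channel 1, 52.5 kcal/mol; channel 2, 62.9 kcal/mol, and channel 3, 63.9 kcal/mol, about the same.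

The verdict in the calculation's terms: channel 1 has the smallest barrier of the channels told here. For the gap, the barrier in electronic energy at B3LYP-D3/TZVP in the gas phase (above the separate reactants, each as the data set optimised it on its own) of channel 2 lies 10.4 kcal/mol above that of channel 1. Against the third channel, the barrier in electronic energy at B3LYP-D3/TZVP in the gas phase (above the separate reactants, each as the data set optimised it on its own) of channel 3 lies 11.4 kcal/mol above that of channel 1. On the product side the computed values are a reaction energy on channel 1 of -14.2 kcal/mol in electronic energy at B3LYP-D3/TZVP in the gas phase (between the molecules of the two sides, each as the data set optimised it on its own), then a reaction energy on channel 2 of -13.2 kcal/mol in electronic energy at B3LYP-D3/TZVP in the gas phase (between the molecules of the two sides, each as the data set optimised it on its own).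

Next, the geometries at the saddle points, one channel at a time. The optimised structure has C9-C3 at 2.41 Å and C6-C4 at 1.61 Å and C9-C6 at 2.00 Å at the transition state of channel 2. Its counterpart shows C9-C4 at 2.42 Å and C6-C3 at 1.60 Å and C9-C6 at 2.00 Å at the transition state of channel 1. The remaining one has C9-C3 at 2.42 Å and C6-C4 at 1.62 Å and C9-C6 at 1.95 Å at the transition state of channel 3. For the bond that breaks, set side by side: in rising order of the length of C9-C6 at the transition state: channel 3, 1.95 Å; channel 1, 2.00 Å, and channel 2, 2.00 Å, about the same.

How far has each bond come? A note on definitions: the bond orders are of Wiberg's kind, in the IAO basis and the charges are IAO charges, at B3LYP-D3(BJ)/def2-SVP on the data set's geometries. For the two new bonds, at the transition state of channel 2, C6-C4 is further along than C9-C3, and at the transition state of channel 1, C6-C3 is further along than C9-C4. C6-C4 is further along than C9-C3 at the transition state of channel 3. The bond from the formyl carbon against the breaking bond: at the transition state of channel 1, C6-C3 is further along than C9-C6, and at the transition state of channel 2, C9-C6 is less advanced than C6-C4. On position overall, the transition state is central in all three channels.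

Last, the charge on the methylene carbon in the three saddle-point pictures: in rising order of the charge on C9 at the transition state: channel 1, -0.37 e; channel 3, -0.32 e, and channel 2, -0.30 e, about the same.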